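In `N[CH:1]=[O:9]` the carbon C1 carries an amino group and one hydrogen, and it is doubly bonded to O9. In `C=[CH:4][NH:6]O` the nitrogen N6 carries a hydroxyl group and one hydrogen, and it is bonded to C4, the inner carbon of a vinyl group whose other end is a methylene carbon. The product `C=[CH:4][O:9][C@@H:1](N)[NH:6]O` keeps the amino group and the hydroxyl group where they were.

What has to change can be read from the two sides of the equation. N6-C1 forms and C4-O9 forms, while N6-C4 breaks. C1-O9, drawn double in the reactant, drops to a single bond. The vinyl carbon thus passes from nitrogen to oxygen, and C1 ends up with four different neighbours: the amino nitrogen, N6, O9 and its hydrogen. The four reacting atoms C1, O9, C4 and N6 form a ring of four atoms at the transition state.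

Several things are open. How high is the barrier? Where on the path does the transition state lie? Does N6-C4 give way while the new bonds are being made, or in a different order? Does the path run through in one go?

Two conventions are needed to follow the path. For the energies, unless something else is named, an energy here is an electronic energy at B3LYP-D3(BJ)/def2-SVP in the gas phase, and a barrier is counted from the complex of the two partners. For the bonds, bond orders are Wiberg bond orders in the IAO basis.

The place to look at the start is the nitrogen N6, which holds on to C4 while it meets C1, and the oxygen O9 opposite C4. In the calculation, 25% into the stretch of the path in which the bonds change, the electronic energy at B3LYP-D3(BJ)/def2-SVP in the gas phase stands at 50.0 kcal/mol above the complex of the two partners; N6-C1 is 1.75 Å long (bond order 0.47), C4-O9 is 2.11 Å long (0.12), N6-C4 is 1.47 Å long (0.96).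

How high does the energy go beyond this point? The computed path has a barrier of 61.1 kcal/mol in electronic energy above the complex of the two partners at B3LYP-D3(BJ)/def2-SVP in the gas phase. A single-point energy on the same geometries yields a barrier of 57.6 kcal/mol in electronic energy above the complex of the two partners at ωB97M-V/def2-TZVP//B3LYP-D3(BJ)/def2-SVP in the gas phase.

Where does that summit stand? According to the calculation, the transition state lies at 44% of the stretch of the path in which the bonds change. As a whole, the path has a single stage.

What about the sequence of the bond that breaks and the bonds that form? Relative to the new bond at nitrogen, along the path N6-C4 lags behind N6-C1. Relative to the new bond at oxygen, along the path N6-C4 lags behind C4-O9.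

It remains to look at the product end, where the vinyl carbon C4 is to be found on O9 and N6 on C1. There, 100% into the stretch of the path in which the bonds change, the electronic energy at B3LYP-D3(BJ)/def2-SVP in the gas phase stands at 26.7 kcal/mol above the complex of the two partners; N6-C1 is 1.46 Å long (bond order 0.97), C4-O9 is 1.39 Å long (0.99), N6-C4 is 2.29 Å long (0.07).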